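Bonds to track in `O=[S:6]1(=O)[CH2:2][CH:4]=[C:8](F)[CH2:3]1>>O=[S:6]=O.F[C:8]([CH:4]=[CH2:2])=[CH2:3]`: C2-S6 and C3-S6 break, and no pair of atoms that starts unbonded ends up bonded. The step drawn here, read from left to right, is a cheletropic loss of sulfur dioxide from a 3-sulfolene to a diene. The reactant is a five-membered ring of S6, C2, C4, C8 and C3. S6 is a sulfone sulfur carrying two oxo oxygens, with a methylene carbon on each side, C2 and C3. C4 and C8 share the ring's double bond; C4 bears one hydrogen and C8 bears fluorine. With both sulfur-carbon bonds gone, S6 leaves as sulfur dioxide, `O=S=O`, bonded to its two oxygens alone. New in the fluorinated diene `[CH2:2]=[CH:4][C:8](=[CH2:3])F`: C2-C4 rises to a double bond, C8-C3 rises to a double bond, and C4-C8 drops to a single bond, with C2 and C3 now terminal methylene ends. Electronic energies in the gas phase, barriers from the reactant at its lowest located minimum; both levels on geometries from B3LYP-D3(BJ)/def2-SVP. From M06-2X/def2-TZVP to ωB97M-V/def2-TZVP this step's barrier goes from 30.9 kcal/mol to 32.9 kcal/mol: by +2.0 kcal/mol. Of its class 488 steps are computed alike: for them that move has a median of +2.1 kcal/mol, and eight of ten lie between +1.7 kcal/mol and +2.7 kcal/mol: this step lies inside that span. A next step of this class computed alike: its barrier at M06-2X/def2-TZVP plus the class's median, give or take 0.6 kcal/mol, is what to expect at ωB97M-V/def2-TZVP: it held in eight of ten or more of these steps. With nothing added this step's barriers at M06-2X/def2-TZVP and at ωB97M-V/def2-TZVP lie 2.0 kcal/mol apart; the class's median added gives a sum of 33.0 kcal/mol, 0.1 kcal/mol away: within the allowance. This step is itself among the 488 steps counted.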